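What the forecaster could see was a pair of drawn structures, the bonds that change between them, and the setting in which the answer would be judged. What it could not see was any energy, any distance or any bond order of the saddle point. The reaction is `CC[C:4](C)=[N+:2]=[N-:8].CO[CH:1]=[CH2:9]>>CC[C@@:4]1(C)[N:2]=[N:8][CH2:9][C@H:1]1OC`, and partner A is `CC[C:4](C)=[N+:2]=[N-:8]`, which bears N2, C4 and N8, and partner B is `[CH2:9]=[CH:1]OC`, which bears C1 and C9. As drawn, C4 carries an ethyl and a methyl group and is joined to N2, which in turn is joined to the terminal N8. In the other molecule, C1 bears the methoxy group and C9 is the unsubstituted methylene end. C4-C1 forms and N8-C9 forms, so a five-membered ring closes in the product `CC[C@@:4]1(C)[N:2]=[N:8][CH2:9][C@H:1]1OC`. In that ring C4 has four carbon or nitrogen neighbours and no hydrogen.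

From these structures the forecaster reasoned toward four guesses. It thought that both molecules are rich in electrons, so that the frontier orbitals should lie apart. The barrier was therefore expected to sit above what an alkene poor in electrons would give with the same diazo compound. The forecaster added that the substituents around C4 and C1 should cost some further energy. For the geometry, the forecaster argued that the methoxy group should make C9 the nucleophilic end of the alkene. It reasoned that C9 would attack the terminal nitrogen N8, and that this contact should be the shorter of the two. The contact between C4 and C1 was expected to be the longer one, because the forecaster judged its orbital match weaker and both its carbons heavily substituted. With one bond advanced, the other scarcely begun and a moderate release of energy on ring closure, the forecaster concluded that the transition state should lie in the middle of the path.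

The calculation can now be taken item by item, beginning with the geometry. At the located saddle point the reacting atoms form a ring of five atoms, and the path runs in one stage. The stationary point carries a single imaginary frequency of 464i cm-1. The carbon-carbon contact comes out as a C4-C1 distance of 2.21 Å at the transition state. The forecast of 2.45 Å for C4-C1 is 0.24 Å longer than the calculated value. For scale, the same pair of atoms ends at a C4-C1 distance of 1.55 Å at the product end of the path. The nitrogen-carbon contact is found as an N8-C9 distance of 2.24 Å at the transition state. On this second distance, the forecast of 2.15 Å for N8-C9 is 0.09 Å shorter than the calculated value and counts as a hit. This pair of atoms ends at an N8-C9 distance of 1.49 Å at the product end of the path.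

Distances alone do not say how much bonding has developed, and for that a convention is needed: by bond order is meant the Wiberg bond order in the IAO basis, by charge the IAO charge, at B3LYP-D3(BJ)/def2-SVP. On that measure, the bond order of C4-C1 at the transition state, 0.36, and that of N8-C9, 0.34, are about the same. The motion along the reaction coordinate can be divided between the two contacts as well: of the stretching of the two forming bonds in the imaginary mode, C4-C1 makes up 54%. The optimised structure also has a synchronicity of 0.94 at the transition state. Charge moves between the molecules in the sense that partner A has given up 0.06 e of charge at the transition state. The frontier orbitals of the separate molecules would suggest the opposite flow, in that the gap from the HOMO of partner A to the LUMO of partner B at B3LYP-D3(BJ)/def2-SVP, 6.3 eV, is larger than the gap from the HOMO of partner B to the LUMO of partner A at B3LYP-D3(BJ)/def2-SVP, 5.3 eV.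

How far along its path does the saddle point stand? Counted against the product, C4-C1 has covered 38% of the way to its product bond order at the transition state, and N8-C9 has covered 34% of the way to its product bond order. On average the two forming bonds stand at 36% of their change in bond order. As to the position on the path, the blind forecast that the transition state would be central does not hold: this is an early transition state.

The energies remain, and their convention has to be fixed at this point: energies are given in electronic energy at B3LYP-D3(BJ)/def2-TZVP//B3LYP-D3(BJ)/def2-SVP in the gas phase, unless something else is named, and a barrier is counted from the complex of the two partners. The ring closure is computed with a reaction energy in electronic energy between the minima at the two ends of the path at B3LYP-D3(BJ)/def2-TZVP//B3LYP-D3(BJ)/def2-SVP in the gas phase that comes to -19.6 kcal/mol. The climb to the saddle point is a barrier in electronic energy above the complex of the two partners at B3LYP-D3(BJ)/def2-TZVP//B3LYP-D3(BJ)/def2-SVP in the gas phase that comes to 20.6 kcal/mol. The blind forecast of 20.0 kcal/mol for the barrier in electronic energy above the complex of the two partners at B3LYP-D3(BJ)/def2-TZVP//B3LYP-D3(BJ)/def2-SVP in the gas phase lies 0.6 kcal/mol under the calculated value and counts as a hit. For steps of this kind the more reliable ωB97M-V/def2-TZVP puts the reaction energy about 12 kcal/mol lower than B3LYP-D3(BJ)/def2-TZVP does, which would make it about -32 kcal/mol for this step.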